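In `FC(F)(F)[C:6]#[N+:4][O-:3].CC[C:7](C)=[S:8]>>CC[C@:7]1(C)[O:3][N:4]=[C:6](C(F)(F)F)[S:8]1` two bonds have to be made, C6-S8 and O3-C7, and three bonds already present change in order: C6-N4 and S8-C7 in the drawing, and O3-N4 only in its computed order. As drawn, from left to right, this step is a 1,3-dipolar cycloaddition of a nitrile oxide to a thiocarbonyl group.

One reactant is the nitrile oxide `FC(F)(F)[C:6]#[N+:4][O-:3]`, trifluoroacetonitrile oxide. Its reacting chain runs C6, N4, O3. C6 is triply bonded to N4, N4 carries the formal positive charge, and O3, singly bonded to N4, carries the formal negative charge. The trifluoromethyl group stands on C6, the carbon end of this chain, and is the only substituent there. The other reactant is the thioketone `CC[C:7](C)=[S:8]`. Its C7 is doubly bonded to S8 and carries a methyl group and an ethyl group, while S8 has no further substituent. None of the reacting atoms bears a hydrogen.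

The product `CC[C@:7]1(C)[O:3][N:4]=[C:6](C(F)(F)F)[S:8]1` holds all the atoms of both reactants in one molecule, and its five-membered ring runs O3, N4, C6, S8, C7 and closes back on O3. The drawn product fixes the pairing of the ends: the carbon end of the chain goes to sulfur and the oxygen end goes to carbon. C6-S8 forms and joins the carbon that bears the trifluoromethyl group to the sulfur. O3-C7 forms and joins the oxygen to the carbon that bears the methyl and ethyl groups. C6-N4 drops to a double bond, and S8-C7 drops to a single bond. None of the bonds between the reacting atoms is lost outright. O3-N4 is drawn as a single bond on both sides of the arrow, and the formal charges on N4 and O3 are gone in the product. C7 now has four different neighbours, O3, S8, the methyl group and the ethyl group, and it is drawn with one configuration. C6 has N4, S8 and the trifluoromethyl group as its neighbours. The three substituent groups pass through the step unchanged. At the saddle point the reacting atoms C6, N4, O3, C7 and S8 form a ring of five atoms.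

At B3LYP-D3(BJ)/def2-SVP in the gas phase: electronic energies, counted from the complex of the two partners; a bond's progress is the share made of its change in Wiberg bond order between the path's two ends. 7.1 kcal/mol is the barrier, -38.4 kcal/mol the reaction energy. At the saddle point C6-S8 measures 2.42 Å (bond order 0.28) and O3-C7 measures 2.57 Å (bond order 0.14). At the saddle point the two forming bonds have come 21% of their way on the mean; its class, 64 steps computed alike, has a median of 23%, with eight of ten from 18% to 24%: this step lies inside that span. Of these steps the half with a reaction energy of -35.4 kcal/mol or under has its saddle points at a median of 20%, the other half at 24%: in this class the bonds have come less far at the saddle points of the more downhill steps; this step is of the more downhill half. Beside two other classes computed alike, from the most downhill on, each with its median reaction energy and the median of how far the bonds have come at its saddle points: this step's own class, 64 steps: -35.4 kcal/mol, 23%; 399 steps of the kind a 1,3-dipolar cycloaddition of a nitrone to an alkene: -20.2 kcal/mol, 39%; 386 steps of the kind a cheletropic loss of carbon monoxide from a cyclic ketone to a diene: +28.9 kcal/mol, 58%. On a next step of this step's class allow for 5 points to either side of the class's median: eight of ten or more of its steps lie within that; less far the more downhill that next step is. With the geometries unchanged, a better level, ωB97M-V/def2-TZVP, gives this step a reaction energy of -48.7 kcal/mol. At ωB97M-V/def2-TZVP the median reaction energy for this step's class would be about -45 kcal/mol in place of -35.4 kcal/mol.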